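`Cc1nn2c(CC[C:7](c3nc4ccccc4[nH]3)=[O:9])nnc2s1.[FeH2:8]<-1<-2(<-[C-]#[O+])<-[NH:1](CC[P:5]1(C(C)C)C(C)C)CC[P:3]2(C(C)C)C(C)C>>Cc1nn2c(CC[C@@H:7](c3nc4ccccc4[nH]3)[O-:9])nnc2s1.[FeH+:8]<-1<-2(<-[P:5](C(C)C)(CC[NH:1]2CC[P:3]1(C(C)C)C(C)C)C(C)C)<-[C-]#[O+]`

At the far end of the drawn substrate, a methyl group sits on a thiadiazole ring, and that ring is fused to a triazole ring. From the triazole ring an ethane chain leads to the carbonyl carbon C7, which bears O9 and a benzimidazole ring joined through the carbon between its ring nitrogens. One of those nitrogens carries a hydrogen. Beyond this carbonyl group lies the second partner, built around the iron atom Fe8, which holds the hydrogens H8a and H8b.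

The step is the shift of a hydride from a pincer complex of iron to a carbonyl group, as far as the ion pair. The ligands on Fe8 at the start include carbon monoxide and an amine pincer with two diisopropylphosphino arms. Within the pincer, N1 carries H1 and is joined by ethane chains to P3 and P5, and both phosphorus atoms are bonded to Fe8. OrbMol v2 (a neural network potential) provided both geometries and energies. All three points were computed with paired spins, as a singlet.

As drawn, C7-H8b forms, and Fe8-H8b breaks. In the final drawing, C7 carries the former H8b as a new stereocentre, O9 bears a negative charge, and Fe8 bears a positive charge, with H8a, carbon monoxide and the pincer still in place.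

The drawing leaves several matters open. Do the partners begin apart or together? At the start the two drawn molecules make up one complex. What becomes of H1 on N1? H1 stays on N1, and at the end it holds O9 in an ion pair, and its own move was not followed. Where does H8b rest after the step? The drawing omits it, but at the end H8b is still held by Fe8 as well. Bond lengths at the start and the end are left out, as too few were checked.

What shape does the saddle point take? At the transition state C7-H8b comes to 1.67 Å, and at the saddle point Fe8-H8b stands at 1.65 Å. O9-C7 is 1.25 Å at the saddle point. O9···H1 is 1.95 Å in the transition structure, and N1-H1 is 1.02 Å at the saddle point. Around the iron atom, the remaining hydrogen and the pincer atoms complete the picture. At the transition state Fe8-H8a reads 1.54 Å, and at the transition state Fe8-N1 reads 2.08 Å. At the saddle point Fe8-P5 reads 2.22 Å, and Fe8-P3 is 2.21 Å in the transition state.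

OrbMol v2 aims to copy ωB97M-V/def2-TZVPD; a small network trained at that level on like steps corrected the electronic energies. The electronic energies hold no zero-point energy, and a hydrogen moves in this step. Barriers are counted from the starting minimum, as gas-phase electronic energy. The path passes through a saddle point 6.0 kcal/mol above the start. Just one starting arrangement and conformer of the partners was followed. Counted from the start, the final form is 2.6 kcal/mol lower, which gives 8.6 kcal/mol for the reverse step.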